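Which groups sit on or next to the reacting atoms of `c1ccc([C:4]#[N+:5][CH2-:9])cc1.C[CH:1]=[CH2:7]>>C[C@@H:1]1[C:4](c2ccccc2)=[N:5][CH2:9][CH2:7]1`? In `c1ccc([C:4]#[N+:5][CH2-:9])cc1` a phenyl group sits on C4, N5 stands between C4 and C9 with the formal positive charge, and C9 is a methylene end with the formal negative charge. In `C[CH:1]=[CH2:7]` a methyl group and one hydrogen sit on C1, and C7 is a methylene end.

As drawn, from left to right, this step is a 1,3-dipolar cycloaddition of a nitrile ylide to an alkene.

Which bonds change, and between which atoms? Two bonds form: C4-C1 joins the phenyl-bearing carbon to the methyl-bearing carbon, and C9-C7 joins the two methylene ends. C1-C7 drops to a single bond. The triple bond between C4 and N5 in the reactant is drawn as a double bond in the product.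

What does the drawn product contain? The product `C[C@@H:1]1[C:4](c2ccccc2)=[N:5][CH2:9][CH2:7]1` carries no formal charges. It has a five-membered ring of C1, C4, N5, C9 and C7, and C1 is a stereocentre in that ring.

Nothing was optimised in a solvent model: the gas-phase geometries are kept, and the energy in such a model is computed on them as they are; as its zero a barrier has the separated molecules; the barriers told here are electronic energies, all at B3LYP-D3(BJ)/def2-SVP. For this step a barrier of 4.2 kcal/mol in the gas phase stands beside one of 5.1 kcal/mol in a conductor-like polarizable continuum model of toluene; that makes a shift of +0.9 kcal/mol. Taking the 166 counted steps of the class together, the shifts centre on a median of +1.0 kcal/mol, with eight of ten inside +0.5 kcal/mol to +1.5 kcal/mol; this step belongs to those counted and lies within that span. Where a further step of this class comes in, to get the barrier in the conductor-like model of toluene, add 1.0 kcal/mol to the one in the gas phase, plus or minus 0.5 kcal/mol (so far does the span reach from its median); the margin is on the shift alone, not on how true the continuum model is. On the present step 4.2 kcal/mol plus 1.0 kcal/mol comes out at 5.2 kcal/mol; the barrier computed in the conductor-like model of toluene is 5.1 kcal/mol; the gap, 0.1 kcal/mol, lies inside the margin; the barrier in the gas phase, left as it is, lies 0.9 kcal/mol from the value computed in the conductor-like model of toluene.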